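`C1CC1[CH2:1][OH:8].C[N:6]=[CH2:5]`

Start with what sits on the reacting atoms. C1 bears the cyclopropyl ring, the hydroxyl oxygen O8 and two hydrogens, one of them H1, and O8 carries H8. In the other molecule, N6 carries a methyl group and is double-bonded to C5, a plain methylene end. The ring on the alcohol has three carbons. The reaction as drawn is `C1CC1[CH2:1][OH:8].C[N:6]=[CH2:5]>>C1CC1[CH:1]=[O:8].C[NH:6][CH3:5]`. The step drawn here, read from left to right, is an uncatalysed transfer of two hydrogens from an alcohol to an imine.

Reading the drawing bond by bond, H1-C1 breaks and O8-H8 breaks, while H1-C5 forms and H8-N6 forms. C1-O8 rises to a double bond, giving an aldehyde, and C5-N6 drops to a single bond, giving a secondary amine.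

What should such a swap be worth? The forecaster reasoned that adding two hydrogens across a carbon-nitrogen double bond would release more energy than adding them across a carbon-oxygen double bond. It reasoned that the hydrogens should therefore move downhill from alcohol to imine, and it thought the conjugating cyclopropyl ring would push the energy further that way. For the climb, the forecaster reasoned that with no catalyst the barrier would rest on a hydride-like move and a proton move in one distorted ring.

Now for numbers: the level is ωB97M-V/def2-TZVP//B3LYP-D3(BJ)/def2-SVP in the gas phase, the energies are given in electronic energy and a barrier is counted from the separated molecules, unless something else is named. The calculation arrives at a barrier of 29.1 kcal/mol in electronic energy above the separated molecules at ωB97M-V/def2-TZVP//B3LYP-D3(BJ)/def2-SVP in the gas phase. As for that climb, the blind forecast of 33.0 kcal/mol for the barrier in electronic energy above the separated molecules at ωB97M-V/def2-TZVP//B3LYP-D3(BJ)/def2-SVP in the gas phase turned out 3.9 kcal/mol too high.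

The count can also begin at the complex that the two partners form on meeting. That start gives a barrier of 35.2 kcal/mol in electronic energy above the complex of the two partners at ωB97M-V/def2-TZVP//B3LYP-D3(BJ)/def2-SVP in the gas phase. The gap between the two starting points comes next. Counted from the complex of the two partners the barrier in electronic energy at B3LYP-D3(BJ)/def2-SVP in the gas phase is 9.6 kcal/mol higher than counted from the separated molecules. The depth of the complex is no sharp number here: in a double-zeta basis close partners borrow each other's basis functions, and that lowers both the complex and the transition state by a few kcal/mol against the separated molecules.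

Next, keep the geometries fixed and change only the method. Side by side, the barrier in electronic energy above the separated molecules in the gas phase, always with the saddle point and the minima on both sides as optimised at B3LYP-D3(BJ)/def2-SVP, comes to 18.5 kcal/mol at B3LYP-D3(BJ)/def2-SVP, 20.9 kcal/mol at B3LYP-D3(BJ)/6-31G(d), 29.0 kcal/mol at M06-2X/def2-TZVP, 21.1 kcal/mol at PBE0-D3(BJ)/def2-TZVP and 29.1 kcal/mol at ωB97M-V/def2-TZVP. Three of those values can be read as shifts against the first one. Set against B3LYP-D3(BJ)/def2-SVP, B3LYP-D3(BJ)/6-31G(d)//B3LYP-D3(BJ)/def2-SVP raises the barrier, counted from the separated molecules, by 2.4 kcal/mol; both barriers are in electronic energy in the gas phase. Set against B3LYP-D3(BJ)/def2-SVP, PBE0-D3(BJ)/def2-TZVP//B3LYP-D3(BJ)/def2-SVP raises the barrier, counted from the separated molecules, by 2.6 kcal/mol; both barriers are in electronic energy in the gas phase. Set against B3LYP-D3(BJ)/def2-SVP, M06-2X/def2-TZVP//B3LYP-D3(BJ)/def2-SVP raises the barrier, counted from the separated molecules, by 10.5 kcal/mol; both barriers are in electronic energy in the gas phase.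

Last for the barrier comes a change of surroundings. At B3LYP-D3(BJ)/def2-SVP, in electronic energy, a conductor-like polarizable continuum model of acetonitrile in place of the gas phase moves the barrier, counted from the separated molecules, by 0.8 kcal/mol: the two values count as about the same; at B3LYP-D3(BJ)/def2-SVP, in electronic energy, the SMD (solvation model based on density) continuum model of acetonitrile in place of the gas phase moves the barrier, counted from the separated molecules, by 0.0 kcal/mol: the two values count as about the same. At B3LYP-D3(BJ)/def2-SVP, in electronic energy, a conductor-like polarizable continuum model of toluene in place of the gas phase moves the barrier, counted from the separated molecules, by 0.6 kcal/mol: the two values count as about the same; at B3LYP-D3(BJ)/def2-SVP, in electronic energy, the SMD (solvation model based on density) continuum model of toluene in place of the gas phase moves the barrier, counted from the separated molecules, by 0.2 kcal/mol: the two values count as about the same.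

So where does the step lead, once the aldehyde and the amine are in hand? The step delivers a reaction energy that comes to -9.9 kcal/mol in electronic energy between the separate, relaxed molecules of the two sides at ωB97M-V/def2-TZVP//B3LYP-D3(BJ)/def2-SVP in the gas phase. The blind forecast of -7.0 kcal/mol for the reaction energy in electronic energy between the separate, relaxed molecules of the two sides at ωB97M-V/def2-TZVP//B3LYP-D3(BJ)/def2-SVP in the gas phase turned out 2.9 kcal/mol too high. The path shows a reaction energy that comes to -7.6 kcal/mol in electronic energy between the minima at the two ends of the path at ωB97M-V/def2-TZVP//B3LYP-D3(BJ)/def2-SVP in the gas phase. The same path also carries a reaction energy that comes to -8.9 kcal/mol in electronic energy between the minima at the two ends of the path at B3LYP-D3(BJ)/def2-SVP in the gas phase.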